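Notes on this one, for later. The forecaster had the structures and the list of changing bonds, and it had no number from the calculation. The step as drawn: `c1c(ccc(F)c1)/[N:4]=[CH:8]\c1cc2c(cn(C(C)(C)C)c2nc1)C#N.[C:10](=O)([OH:7])[C@@H]1CCC[N:2]1/[CH:6]=[CH:1]/C>>[O-:7][C:10](=O)[C@H]1/[N+:2](CCC1)=[CH:6]/[C@@H:1](C)[C@@H:8]([NH:4]c1ccc(F)cc1)c1cc2c(n(cc2C#N)C(C)(C)C)nc1`. As drawn, the step is an addition of a proline enamine to an imine.

Reading the left side: in the substrate, C8 carries one hydrogen, is double-bonded to N4, and hangs on the pyridine ring of the fused bicycle. N4 carries the fluorophenyl ring. The cyano group and the tert-butyl group sit on the five-membered ring of that bicycle. In the propanal proline enamine, C1 bears the methyl group and is double-bonded to C6, and C6 is bonded to the ring nitrogen N2. The ring carbon next to N2 carries the carboxylic acid, with C10 as its carbonyl carbon and H7 on O7.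

On the product side, C8-C1 forms, N4-H7 forms and H7-O7 breaks. C6-C1 turns into a single bond, N2-C6 becomes a double bond and C8-N4 becomes a single bond. N2 is drawn as a cation and O7 as an anion.

The forecaster reasoned that C1 would attack C8 while the acid would deliver H7 to N4. It expected both changes in one concerted but asynchronous event. The forecaster thought that acid on N4 should spare the step a bare anion on nitrogen. It judged this to matter greatly in the gas phase. The forecaster reasoned that the attraction between the acid and the imine should offset much of the intrinsic cost, and that dispersion between the two partners should add to that. It inferred a figure for the barrier from that offset.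

The forecaster reasoned that density arriving on N4 would raise its basicity and pull H7 across. It thought that the cost of separating charge should keep H7 from ending up on nitrogen early. The forecaster expected H7 to be shared between O7 and N4, with both distances stretched beyond normal covalent lengths. It expected H7 to stay nearer O7 than N4.

Now the calculation. OrbMol v2 (a neural network potential) supplied the energies and structures. Barriers count from the separate molecules, in gas-phase electronic energy.

The step carries an 8.0 kcal/mol barrier. The blind forecast of 3.0 kcal/mol for the barrier turned out 5.0 kcal/mol too low. The drawn step has a reaction energy that comes to -13.0 kcal/mol between the isolated, relaxed molecules of the two sides. A single starting conformer underlies the barrier.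

Next come the bonds. GFN2-xTB supplied the bond orders, of Wiberg's kind. For the new carbon-carbon bond, the saddle point shows C8-C1 of length 2.26 Å at the saddle, and the product shows C8-C1 measuring 1.57 Å at the path's end. At the saddle point that contact carries a C8-C1 bond order of 0.32 at the saddle. Around the atoms that change bond type, the same picture holds a C6-C1 bond order of 1.40, an N2-C6 bond order of 1.40 and a C8-N4 bond order of 1.34. The carboxyl group shows an O7-C10 bond order of 1.45.

Now H7. The saddle point holds an H7-O7 bond order of 0.08 on the oxygen side and an N4-H7 bond order of 0.81 on the nitrogen side. In the reactant the acid has H7-O7 measuring 0.98 Å in the path's first minimum. The saddle point has H7-O7 measuring 1.68 Å at the transition state. The forecast of 1.20 Å for H7-O7 was 0.48 Å too short. On the nitrogen side, the product has N4-H7 at 1.02 Å at the path's product end. The saddle point has N4-H7 at 1.05 Å at the saddle. The forecast of 1.30 Å for N4-H7 lay 0.25 Å too long. The potential imitates ωB97M-V/def2-TZVPD. The energy of the saddle point was lowered by three tenths of a kcal/mol, a correction fitted to DFT on steps of this kind. Zero-point energy is left out of the electronic energies, while a hydrogen moves in this step. Not drawn is a hydrogen bond at the end, from the former H7 to a carbonyl oxygen of the propanal proline enamine.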